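Start with what the forecaster could see: the structures, the bonds that change, the level and the medium. And what could it not see? Any number from the calculation. You get the same view now: `N12[C@@H]([C@H](C2=O)[C@H](O)C)[C@H](C(=C1C(=O)O)S[C@@H]1C[N:7]([C@@H](C1)Cc1ccccc1)CCC[CH2:4][Br:8])C>>C1(=O)[C@@H]([C@@H]2N1C(C(O)=O)=C(S[C@@H]1C[N+:7]3([C@H](Cc4ccccc4)C1)[CH2:4]CCC3)[C@@H]2C)[C@@H](C)O.[Br-:8]`

The reaction is a cyclisation in which an amine drives out bromide from its own chain.

Read the labels with me. N7 belongs to a ring that also carries the benzyl group and the sulfur. Its chain of four carbons ends at C4, and C4 bears Br8. N7-C4 forms and C4-Br8 breaks. The products are a cation with its positive charge on N7 and a bromide ion.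

What would you reason from that? The forecaster reasoned that two neutral groups become separated charges here. It thought that in the gas phase only the attraction between the ammonium centre and the departing bromide would stabilise that separation. The forecaster argued that this should cost energy and that the transition state should lie late. The tether should bend the angle at C4 somewhat. The neighbouring benzyl-bearing carbon should add a mild cost at N7. The forecaster judged that the chain should favour a five-membered closure. It also judged a tertiary amine to be a strong nucleophile in the gas phase and bromide to be a good leaving group. The forecaster concluded that one figure for the barrier should come from weighing these points. It expected C4-Br8 to be stretched well beyond a normal length at the transition state. It reasoned that N7-C4 should be clearly longer than a finished bond but quite advanced.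

Now turn to the calculation. Both geometries and energies were produced by OrbMol v2 (a neural network potential). Gas-phase electronic energy is meant, counted from the minimum at the start of the path.

How high is the climb? You arrive at a 26.4 kcal/mol barrier. The blind guess of 23.0 kcal/mol for the barrier turned out 3.4 kcal/mol too low. For the balance of the whole step, note a reaction energy of -4.0 kcal/mol, from the first minimum to the last, with the products together as an ion pair. A single initial conformer lies behind the barrier.

What do the two bonds look like on either side of the saddle point? The reactant has a C4-Br8 distance of 1.95 Å at the path's reactant end, and the product has N7-C4 of length 1.50 Å at the product end.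

And at the transition state itself? The transition state shows N7-C4 at 1.97 Å in the transition state. The forecast of 2.12 Å for N7-C4 was 0.15 Å too long. GFN2-xTB supplied the bond orders, of Wiberg's kind. In that same structure you find a bond order of 0.36 for N7-C4 at the saddle point.

Now the other bond. The saddle point carries a bond order of 0.53 for C4-Br8 and a C4-Br8 distance of 2.52 Å at the transition state. The forecast of 2.50 Å for C4-Br8 turned out 0.02 Å too short. The potential imitates ωB97M-V in def2-TZVPD.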